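`C[C@H:3]1[CH:8]=[C:7](C=O)[CH2:1][C:9]1=[O:6]>>C/[CH:3]=[CH:8]/[C:7](C=O)=[CH2:1].[C-:9]#[O+:6]`

`COc1ccccc1[C:7]1=[CH:8][C@H:3](C)[C:9](=[O:6])[CH2:1]1>>COc1ccccc1[C:7](/[CH:8]=[CH:3]/C)=[CH2:1].[C-:9]#[O+:6]`

As drawn, from left to right, either reaction is a cheletropic loss of carbon monoxide from a cyclic ketone to a diene.

Both reactions start from a five-membered cyclic ketone with one ring double bond, one ring methylene group and a stereocentre that bears a methyl group. The carbonyl carbon C9 carries O6 and is bonded to C3 and C1. C3 is the stereocentre, C1 is the methylene carbon, and the ring double bond joins C8 and C7, with C8 bonded to C3 and C7 bonded to C1. In the formyl member and the 2-methoxyphenyl member alike, C3-C9 and C1-C9 break, and no bond forms between atoms that were apart. C9 departs with O6 as carbon monoxide, and C9-O6 rises to a triple bond. In the chain of four carbons that stays behind, C3-C8 rises to a double bond, C7-C1 rises to a double bond, and C8-C7 drops to a single bond. The one group that is changed stands on C7: a formyl group in the formyl member, a 2-methoxyphenyl group in the 2-methoxyphenyl member. Neither breaking bond ends at C7; this carbon is next to C1, one end of C1-C9, and two bonds away from C9. The second product is an open-chain conjugated diene, with C1 as its terminal methylene group, the varied group on the inner carbon C7, and the methyl group on C3.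

Gaps of 1.0 kcal/mol or less are left uncalled; the energies in both media rest on the geometries optimised in the gas phase; a barrier means, for both members, the height above the reactant at its lowest located minimum; all barriers here are electronic energies from one level, B3LYP-D3(BJ)/def2-SVP.

In the gas phase one finds a barrier of 49.6 kcal/mol for the formyl member and of 54.1 kcal/mol for the 2-methoxyphenyl member, a gap of 4.5 kcal/mol with the formyl member as the lower.

The barriers in a conductor-like polarizable continuum model of toluene are 50.6 kcal/mol for the formyl member and 55.0 kcal/mol for the 2-methoxyphenyl member: the formyl member has the lower one, by 4.4 kcal/mol.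

Between the gas phase and the conductor-like model of toluene the two barriers move by +1.0 kcal/mol (the formyl member) and +0.9 kcal/mol (the 2-methoxyphenyl member); taken as the 2-methoxyphenyl member's barrier less the formyl member's, the gap is +4.5 kcal/mol in the gas phase and +4.4 kcal/mol in the conductor-like model of toluene, a move of 0.1 kcal/mol.

Across 320 counted pairs of 264 reactions in this class, barriers move by 1.1 kcal/mol in the median, gaps by 0.1 kcal/mol, each taken without its sign; in eight of ten pairs the gap moves by 0.3 kcal/mol at most; where the gap is called in the gas phase, in 131 pairs, the order holds in the conductor-like model of toluene in 122, turns in none and is too close to call in 9; this pair is one of those counted.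

With a further pair of the class in view, the estimate of the gap in the conductor-like model of toluene is the gap in the gas phase, to within 0.3 kcal/mol in eight cases of ten; a single barrier is another matter: its median move, 1.1 kcal/mol, is at least twice the gap's, 0.1 kcal/mol; how true the continuum model is lies outside these numbers.

Here the gap moves by 0.1 kcal/mol and so lies within the 0.3 kcal/mol that eight of ten keep; the formyl member has the lower barrier in the gas phase and in the conductor-like model of toluene alike: the order holds.

How often such an estimate holds was counted on some computed cases of the class; for further cases it may hold less often.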